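Which bonds change in this molecule, and what should I allow for when I estimate the barrier of a next step of its kind?

Start at the reacting carbon of `COC(=O)C[C:1](=[O:3])[Si:2](C)(C)C`, and let us go through its neighbours one at a time. C1 is a carbonyl carbon: it carries a double bond to O3, a single bond to the silicon atom Si2, and a single bond to a methylene carbon. Si2 carries three methyl groups besides C1, so a trimethylsilyl group sits directly on the carbonyl carbon. O3 has C1 as its one neighbour. The methylene carbon joins C1 to the ester group, whose carbonyl carbon also bears a methoxy group. That methylene carbon therefore stands between two carbonyl carbons. Now put the drawn product beside the reactant: `COC(=O)C[C:1][O:3][Si:2](C)(C)C`. As drawn, from left to right, this step is a 1,2-shift of silicon from carbon to oxygen in an acylsilane.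

Three bonds take part, and you can read each one from the labels. The Si2-C1 bond breaks, and the new Si2-O3 bond forms. The C1-O3 double bond drops to a single bond. In the product, O3 has two neighbours, C1 and Si2, and Si2 keeps its three methyl groups. C1 now has two bonds, one to O3 and one to the methylene carbon: as drawn, it is a carbene carbon. The methylene carbon and the ester group are drawn alike on both sides, and neither structure has a ring or a formal charge.

Both barriers are electronic energies in the gas phase, counted from the reactant at its lowest located minimum, on geometries from B3LYP-D3(BJ)/def2-SVP. This step's barrier reads 39.7 kcal/mol at B3LYP-D3(BJ)/def2-SVP and 32.0 kcal/mol at ωB97M-V/def2-TZVP, a move by -7.7 kcal/mol. The 43 steps of its class computed alike show -7.1 kcal/mol in the median for that change, eight of ten between -7.8 kcal/mol and -6.7 kcal/mol: this step lies inside that span. The barrier at B3LYP-D3(BJ)/def2-SVP with the class's median added came within 0.7 kcal/mol of the barrier at ωB97M-V/def2-TZVP in eight of ten or more of these steps: allow for as much on a next step of the class. This step's own sum, 32.6 kcal/mol, misses its barrier at ωB97M-V/def2-TZVP by 0.6 kcal/mol: within the allowance; taken as it is, the barrier at B3LYP-D3(BJ)/def2-SVP misses that at ωB97M-V/def2-TZVP by 7.7 kcal/mol; this step is itself among the 43 steps counted.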